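`COc1ccc([CH:7]=[N+:6]=[N-:9])cc1.FC[C:3]#[CH:5]`

Two bonds have to be made here, C7-C5 and N9-C3, and the drawn equation shows which atoms they join: `COc1ccc([CH:7]=[N+:6]=[N-:9])cc1.FC[C:3]#[CH:5]>>COc1ccc([C@@H:7]2[N:6]=[N:9][C:3](CF)=[CH:5]2)cc1`. The step drawn here, read from left to right, is a 1,3-dipolar cycloaddition of a diazo compound to an alkyne.

Take the left side one molecule at a time. In `COc1ccc([CH:7]=[N+:6]=[N-:9])cc1` the chain C7, N6, N9 is the diazo unit: C7 bears one hydrogen and the aromatic ring, which has its methoxy group para to C7, while N6 carries the formal plus charge and N9 the formal minus charge. In `[CH:5]#[C:3]CF` the triple bond joins C3 to C5: C5 is the terminal carbon with its hydrogen, and C3 bears the fluoromethyl group. Nothing falls off in the drawing. Every heavy atom of both molecules is there on the right, in `COc1ccc([C@H:7]2[CH:5]=[C:3](CF)[N:9]=[N:6]2)cc1`, where C7, N6, N9, C3 and C5 make a ring of five atoms.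

No bond breaks outright. C7-N6 drops to a single bond and C5-C3 drops to a double bond. C5 and C3 stay joined to each other, and so do N6 and N9, and both of these links lie inside the new ring. The formal charges on N6 and N9 are gone from the drawing on the right, and C7 is now a ring carbon with four different groups on it.

What I want from the calculation is a height for the climb and an energy for the step as a whole. For those numbers, here the level is B3LYP-D3(BJ)/def2-SVP in the gas phase, energies are told in electronic energy and a barrier is measured from the complex of the two partners, save where something else is named. For the bonds, bond orders are Wiberg bond orders in the IAO basis.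

Start with the two pairs of atoms that have to link up, C7 with C5 and N9 with C3. 3% of the way along the stretch of the path in which the bonds change, the electronic energy at B3LYP-D3(BJ)/def2-SVP in the gas phase lies 8.4 kcal/mol above the complex of the two partners; C7-C5 measures 2.56 Å (bond order 0.07), N9-C3 measures 2.62 Å (0.05).

Where does the transition state lie? 30% of the stretch of the path in which the bonds change lies before the transition state. How far have the two forming bonds come there? The two forming bonds have made 26% of their change in bond order at the transition state, on average: by that measure (under 40% early, over 60% late) it is early; where it lies on the way, in per cent of the stretch, is another measure. How high is that transition state? The calculation gives a 14.6 kcal/mol barrier above the complex of the two partners, in electronic energy at B3LYP-D3(BJ)/def2-SVP in the gas phase. Right beside it stands a 16.5 kcal/mol barrier above the complex of the two partners, in electronic energy at ωB97M-V/def2-TZVP//B3LYP-D3(BJ)/def2-SVP in the gas phase. The path runs in one stage.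

Down the other side of the barrier, the pairs to look at are again C7 with C5 and N9 with C3. 76% of the way along the stretch of the path in which the bonds change, the electronic energy at B3LYP-D3(BJ)/def2-SVP in the gas phase lies 17.0 kcal/mol below the complex of the two partners; C7-C5 measures 1.62 Å (bond order 0.92), N9-C3 measures 1.87 Å (0.75). At 76% of that stretch the path is not yet at its end: the energy there lies 29.7 kcal/mol above the minimum at the product end of the path. The step has a reaction energy that comes to -46.7 kcal/mol between the minima at the two ends of the path, in electronic energy at B3LYP-D3(BJ)/def2-SVP in the gas phase.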